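The propyl member: `CCC[N+:1]([BH3-:5])=[CH2:7]>>CCC[N:1]([BH2:5])[CH3:7]`. The 4-methoxyphenyl member: `COc1ccc([N+:1]([BH3-:5])=[CH2:7])cc1>>COc1ccc([N:1]([BH2:5])[CH3:7])cc1`. Read from left to right, both reactions drawn here are of one class: each is a hydride shift from boron to carbon in the Lewis adduct of a borane and an imine.

One change separates the two structures: the group on N1. In the propyl member N1 carries a straight chain of three carbons. In the 4-methoxyphenyl member N1 is bonded directly to a carbon of a benzene ring, and a methoxy group stands on the ring position opposite that carbon.

Rest of the drawing, same in both. Each reactant has N1 bonded to three neighbours: the varied group, boron B5 and the methylene carbon C7. B5 holds three hydrogens, one of them named H5, and C7 is double-bonded to N1. Formal charges: plus on N1, minus on B5.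

The reaction, same for both: H5-C7 forms and B5-H5 breaks, and C7-N1 drops to a single bond in the same step. H5 ends up on C7, so C7 becomes a methyl group.

Position of the change: the group stands on N1, the atom between B5 and C7. It sits next to both atoms that H5 connects in the reaction, and it is not on either of them.

Products: neutral molecules, with N1 bonded to the varied group, to a boron holding two hydrogens and to the methyl carbon.

Both levels use one set of geometries, optimised at B3LYP-D3(BJ)/def2-SVP; the barriers are given in electronic energy, in the gas phase; both members' barriers are counted from the reactant at its lowest located minimum; at 1.0 kcal/mol or less a gap counts as too close to call. The barriers at M06-2X/def2-TZVP are 29.7 kcal/mol for the propyl member and 27.5 kcal/mol for the 4-methoxyphenyl member, a gap of 2.2 kcal/mol with the 4-methoxyphenyl member as the lower. At ωB97M-V/def2-TZVP the calculation gives 29.0 kcal/mol for the propyl member and 27.5 kcal/mol for the 4-methoxyphenyl member; the 4-methoxyphenyl member's is the lower by 1.5 kcal/mol. The propyl member's barrier moves by -0.7 kcal/mol from M06-2X/def2-TZVP to ωB97M-V/def2-TZVP, the 4-methoxyphenyl member's by 0.0 kcal/mol; the gap, the 4-methoxyphenyl member's barrier less the propyl member's, goes from -2.2 kcal/mol to -1.5 kcal/mol: a move of 0.7 kcal/mol. Taking the counted pairs of the class together, 130 pairs of 95 reactions, the sizes of the moves have these medians: 0.4 kcal/mol for a barrier, 0.4 kcal/mol for a gap; for eight of ten gaps the move is 0.7 kcal/mol or less; where the gap is called at M06-2X/def2-TZVP, in 78 pairs, the order holds at ωB97M-V/def2-TZVP in 74, turns in none and is too close to call in 4; the count takes in this pair too. If a further pair of this class is in question, the gap at ωB97M-V/def2-TZVP is estimated as the gap at M06-2X/def2-TZVP, plus or minus 0.7 kcal/mol in eight cases of ten; the barriers themselves move no further in this class: 0.4 kcal/mol in the median against 0.4 kcal/mol; these numbers leave aside how near either level comes to the truth. With 0.7 kcal/mol, the move of this pair's gap lies within the allowance of 0.7 kcal/mol; the pair's order holds: the 4-methoxyphenyl member has the lower barrier at M06-2X/def2-TZVP and at ωB97M-V/def2-TZVP.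

How often such an estimate holds was counted on some computed cases of the class; for further cases it may hold less often.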